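Start with what the drawings show. In `Fc1ccc([N:8]=[N+:6]=[N-:1])cc1` the azide hangs on a benzene ring by N8, with a fluorine at the opposite position of that ring. N6 is the middle nitrogen and carries the formal positive charge; N1 is the free end and carries the formal negative charge. The other molecule, `COC[CH:2]=[CH2:3]`, is an allyl methyl ether. C3 is the unsubstituted methylene end of the alkene, and C2 bears the methylene group that leads on to the methoxy oxygen.

The product `COC[C@@H:2]1[N:8](c2ccc(F)cc2)[N:6]=[N:1][CH2:3]1` tells which ends have met. N8-C2 forms, so the nitrogen with the aryl group is joined to the substituted carbon. N1-C3 forms, and this joins the free nitrogen end to the methylene carbon. C2-C3 drops to a single bond, and so does N8-N6. The ring drawn in the product has five members, and C2 is now a stereocentre. At the saddle point the reacting atoms N8, N6, N1, C3 and C2 form a ring of five atoms. The saddle point and the minima on both sides of it were optimised at B3LYP-D3(BJ)/def2-SVP, and every other level is a single point on those structures.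

For somebody who only wants to read a barrier out of a paper, two questions are open. How far does the number for this saddle point depend on the level that is named beside it? And which way does each change of level push it?

A convention comes before any energy: barriers are counted from the separated molecules; unless something else is named they are given in electronic energy, in the gas phase, at B3LYP-D3(BJ)/def2-SVP.

Now the shifts, beginning with the step that keeps the name of the method and changes the basis set. The calculation finds that in electronic energy in the gas phase, the change from B3LYP-D3(BJ)/def2-SVP to B3LYP-D3(BJ)/def2-TZVP//B3LYP-D3(BJ)/def2-SVP raises the barrier, counted from the separated molecules, by 4.4 kcal/mol. Next is the level that keeps the basis set of the geometry: in electronic energy in the gas phase, the change from B3LYP-D3(BJ)/def2-SVP to ωB97X-D/def2-SVP//B3LYP-D3(BJ)/def2-SVP raises the barrier, counted from the separated molecules, by 4.2 kcal/mol. The remaining level differs from the geometry's own in both parts of its name, and here in electronic energy in the gas phase, the change from B3LYP-D3(BJ)/def2-SVP to ωB97M-V/def2-TZVP//B3LYP-D3(BJ)/def2-SVP raises the barrier, counted from the separated molecules, by 7.1 kcal/mol.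

Then the barriers themselves, in the same order. The starting value is a barrier of 11.0 kcal/mol in electronic energy above the separated molecules at B3LYP-D3(BJ)/def2-SVP in the gas phase. The single point with the other basis set yields a barrier of 15.3 kcal/mol in electronic energy above the separated molecules at B3LYP-D3(BJ)/def2-TZVP//B3LYP-D3(BJ)/def2-SVP in the gas phase. After it stands a barrier of 15.2 kcal/mol in electronic energy above the separated molecules at ωB97X-D/def2-SVP//B3LYP-D3(BJ)/def2-SVP in the gas phase. The closing entry for this cycloaddition is a barrier of 18.1 kcal/mol in electronic energy above the separated molecules at ωB97M-V/def2-TZVP//B3LYP-D3(BJ)/def2-SVP in the gas phase.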